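`C=[CH:8]C.C[N:2](N)[C:9]#N`

C9-C8 and N2-H8 have to form, C8-H8 and N2-C9 have to break: you read that off `C=[CH:8]C.C[N:2](N)[C:9]#N>>C[NH:2]N.C=[C:8](C)[C:9]#N`. In this step, as in every member of its class, a carbon-carbon bond forms, a hydrogen-nitrogen bond forms, a carbon-hydrogen bond breaks and a carbon-nitrogen bond breaks; the members are steps that start from two molecules, all from a public data set and recomputed here. Membership goes by the changing bonds and by which of them share an atom, not by what else the molecules bear; the largest member has 10 non-hydrogen atoms. What are the two molecules? One is `C=[CH:8]C`, propene, a chain of three carbons. Its central carbon C8 carries three things: a methylene end through a double bond, a methyl group and the hydrogen H8. The other is `C[N:2](N)[C:9]#N`, a hydrazine, with two nitrogens joined to each other. Its nitrogen N2 also carries a methyl group and the carbon C9 of a cyano group; the second nitrogen is the end of an amino group. And C9? It has N2 on one side and a triple bond to its own nitrogen on the other. Which atoms meet at the saddle point? C8, H8, N2 and C9 form a ring of four atoms there, in that order around the ring. What comes out? You get `C[NH:2]N`, methylhydrazine, where N2 now bears the former H8, and `C=[C:8](C)[C:9]#N`, methacrylonitrile, where C8 now bears the cyano group. The geometries come from B3LYP-D3(BJ)/def2-SVP; the barriers, electronic energies in the gas phase, count from the separated molecules. This step's barrier reads 77.2 kcal/mol at B3LYP/def2-SVP and 71.0 kcal/mol at B3LYP-D3(BJ)/def2-SVP, a move by -6.2 kcal/mol. Among the 130 steps of its class computed alike the median move is -6.1 kcal/mol; between -7.7 kcal/mol and -4.8 kcal/mol lie eight of ten: this step lies inside that span. Take the barrier at B3LYP/def2-SVP of a next step computed alike and add the median of its class; the barrier at B3LYP-D3(BJ)/def2-SVP should lie within 1.6 kcal/mol of that: in the class itself that held for eight of ten or more of the steps. This step's own barriers, 77.2 kcal/mol at B3LYP/def2-SVP and 71.0 kcal/mol at B3LYP-D3(BJ)/def2-SVP, differ by 6.2 kcal/mol; adding the median gives 71.1 kcal/mol and leaves 0.1 kcal/mol: within the allowance. This step is one of the 130 steps counted.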